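Start with me at the reactant end of the path, before any bond has started to change. What do you have on the board? The reaction as drawn is `[BH3-:8][NH3+:6].CC(C)(Cl)[CH:5]=[O:4]>>[BH2:8][NH2:6].CC(C)(Cl)[CH2:5][OH:4]`. On the left stand two molecules. One is `[BH3-:8][NH3+:6]`: a boron atom, B8, and a nitrogen atom, N6, joined by a single bond, each carrying three hydrogens, with a formal minus charge on B8 and a formal plus charge on N6. The other is the aldehyde `CC(C)(Cl)[CH:5]=[O:4]`, with its carbon-oxygen double bond between C5 and O4. On the right stand `BN`, still a molecule of one boron and one nitrogen, and the alcohol `CC(C)(Cl)CO`. As drawn, from left to right, this step is a transfer of two hydrogens from an amine borane to a carbonyl group.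

Which hydrogens travel? Of the three on B8, it is the one named H8. Of the three on N6, it is the one named H6. Now follow each of them across. H8 goes from boron to carbon: B8-H8 breaks and H8-C5 forms. H6 goes from nitrogen to oxygen: H6-N6 breaks and H6-O4 forms. That gives you two bonds that form and two that break, and both travelling hydrogens arrive at the same carbonyl group.

What becomes of that carbonyl group? C5-O4 drops to a single bond. C5 now holds two hydrogens, the former H8 and the one it carried from the start, and O4 holds C5 and the former H6. And the other molecule? B8 and N6 stay joined, each now with two hydrogens, and the drawing puts no formal charge on either atom.

What else sits at the reacting atoms? Look at C5 again. Besides its own hydrogen and O4, it bears one further carbon. That neighbouring carbon carries a chlorine atom and two methyl groups, and all three stand unchanged on both sides of the arrow. So the chlorine sits next to the reacting carbon, on the adjacent atom, and takes no part in the bond changes as drawn. On the other molecule, B8 and N6 carry only hydrogens and each other, with no carbon group on either atom.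

How far, then, have H6-O4, H8-C5, H6-N6 and B8-H8 come at the saddle point?

Counted from the complex of the two partners, the energies are electronic, at B3LYP-D3(BJ)/def2-SVP in the gas phase; how far a bond has come is measured by the share made of its change in Wiberg bond order from end to end of the path. This step's barrier is 8.4 kcal/mol and its reaction energy -18.1 kcal/mol. The saddle point has H6-O4 at 1.43 Å (bond order 0.24), H8-C5 at 1.43 Å (bond order 0.38), H6-N6 at 1.11 Å (bond order 0.65) and B8-H8 at 1.34 Å (bond order 0.56). The 235 steps of its class, computed alike, have a median of 38% for how far the four forming and breaking bonds have come at the saddle point, and eight of ten lie between 34% and 40%; here it is 32% on the mean: this step lies under the lower end of that span. Halved at the median of their reaction energies, -17.5 kcal/mol, these steps show a median of 36% at the saddle points of the more downhill half and of 39% in the other half: in this class the bonds have come less far at the saddle points of the more downhill steps; this step is of the more downhill half. The 167 classes computed alike, cut in three by their median reaction energies: in the most downhill third (-107.9 kcal/mol to -35.0 kcal/mol) the classes' saddle points lie at a median of 26%, in the middle third at 39%, in the third at the uphill end (-7.8 kcal/mol to +38.4 kcal/mol) at 51%; this step's class, at -17.5 kcal/mol, is of the middle third; for related steps textbooks know this direction, the more downhill the earlier the saddle point, as the Hammond postulate. On a next step of this step's class allow for 4 points to either side of the class's median: eight of ten or more of its steps lie within that; less far the more downhill that next step is.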